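`CCO/[CH:5]=[CH:9]/[CH:1]=[CH:3]/COC[CH:4]=[CH2:8]`

In this case the ethoxy group sits on C5, one end of the conjugated chain C5, C9, C1, C3. The other end, C3, bears a methylene, an ether oxygen and a second methylene. That three-atom tether ends at C4, the inner carbon of a vinyl group whose terminal carbon is C8. The step as drawn is `CCO/[CH:5]=[CH:9]/[CH:1]=[CH:3]/COC[CH:4]=[CH2:8]>>CCO[C@H:5]1[CH2:8][C@@H:4]2COC[C@H:3]2[CH:1]=[CH:9]1`. As drawn, from left to right, this step is an intramolecular Diels-Alder reaction. Two bonds form, C3-C4 and C5-C8. C1-C9 rises to a double bond, while C3-C1, C9-C5 and C4-C8 each drop to a single bond. The drawn product holds a five-membered ring containing the ether oxygen, fused to a six-membered carbon ring.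

From the structures alone one would expect C3-C4 to change before C5-C8, since the short tether should hold C3 and C4 close together. The forecaster reasoned that the ethoxy group would push electron density through the chain toward C3. It argued that C4 would be the more accessible end of the vinyl group, which is mistaken on steric grounds, since the terminal C8 is the less hindered end. The forecaster judged that the barrier would be that of an unactivated partner, lowered somewhat by the ethoxy group and by the tether. The forecaster expected a transition state roughly midway between reactant and product in overall bond formation. It pictured a single smooth stage and no intermediate.

The calculation takes up these questions along its path. Here the level is B3LYP-D3(BJ)/def2-SVP in the gas phase, energies are told in electronic energy and a barrier is measured from the minimum at the reactant end of the path, save where something else is named. Bond orders are Wiberg bond orders in the IAO basis. The atoms to watch are C3 and C4 on one side, C5 and C8 on the other. 4% of the way along the stretch of the path in which the bonds change, the electronic energy at B3LYP-D3(BJ)/def2-SVP in the gas phase lies 10.1 kcal/mol above the minimum at the reactant end of the path; C3-C4 measures 2.58 Å (bond order 0.07), C5-C8 measures 2.72 Å (0.06).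

Where does the transition state lie? The transition state is reached at 47% of the stretch of the path in which the bonds change. The blind forecast that the transition state would be central does not hold: judged by how far the bond changes have come at the transition state, 38% on average (under 40% early, over 60% late), the transition state is early; the per cent of the stretch says where it lies on the way, which is another measure. The climb to this transition state comes out as a 23.3 kcal/mol barrier at ωB97M-V/def2-TZVP//B3LYP-D3(BJ)/def2-SVP in the gas phase, in electronic energy, above the minimum at the reactant end of the path. The path itself carries a 19.1 kcal/mol barrier at B3LYP-D3(BJ)/def2-SVP in the gas phase, in electronic energy, above the minimum at the reactant end of the path. The blind forecast of 24.0 kcal/mol for the barrier in electronic energy above the minimum at the reactant end of the path at B3LYP-D3(BJ)/def2-SVP in the gas phase lies 4.9 kcal/mol over the calculated value.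

The two forming bonds can each be placed on the stretch. C3-C4 is half changed at 53% of the stretch of the path in which the bonds change, and C5-C8 is half changed at 57% of that stretch. As to the sequence, the blind forecast that C3-C4 would change before C5-C8 along the path stays open: the calculation does not settle it. The forecast that the path would run in one stage holds: the path has a single stage.

Beyond the transition state, attention returns to C3-C4 and C5-C8. 99% of the way along the stretch of the path in which the bonds change, the electronic energy at B3LYP-D3(BJ)/def2-SVP in the gas phase lies 16.7 kcal/mol below the minimum at the reactant end of the path; C3-C4 measures 1.58 Å (bond order 0.94), C5-C8 measures 1.71 Å (0.91). At 99% of that stretch the path is not yet at its end: the energy there lies 15.1 kcal/mol above the minimum at the product end of the path. The step has a reaction energy of -31.8 kcal/mol at B3LYP-D3(BJ)/def2-SVP in the gas phase, in electronic energy, between the minima at the two ends of the path.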